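`O=C1C[C@@H:8]2[C@H]1[NH:4]2`

Two bonds are on the board: C8-H8 breaks and N4-H8 forms. We draw the reactant `O=C1C[C@@H:8]2[C@H]1[NH:4]2` and read what is there. A four-membered ring carries the ketone, and a three-membered ring with the nitrogen is fused onto it. C8 is one of the two carbons shared by both rings, it bears H8, and it is bonded directly to N4. The hydrogen therefore travels between two atoms that are already neighbours.

Now the product, `O=C1C[C-:8]2[C@H]1[NH2+:4]2`. The skeleton is drawn unchanged, both rings are still there. What is new is the pair of formal charges: C8 is left with a negative charge, and N4, now bearing two hydrogens, is positive. The charges stand on adjacent atoms.

At the saddle point the reacting atoms C8, H8 and N4 form a ring of three atoms. We write the whole step once as `O=C1C[C@@H:8]2[C@H]1[NH:4]2>>O=C1C[C-:8]2[C@H]1[NH2+:4]2`.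

What do we want to know? How high is the climb for such a shift between neighbouring atoms? And, since any barrier we quote belongs to a level of theory, how much does the number move when we change the level while keeping the structures as they were optimised?

Before any energy goes on the board we fix our convention: barriers are counted from the minimum at the reactant end of the path; unless something else is named they are given in electronic energy, in the gas phase, at B3LYP-D3(BJ)/def2-SVP.

We begin with the barriers, and the calculation gives that with the saddle point and the minima on both sides kept as optimised at B3LYP-D3(BJ)/def2-SVP, the barrier in electronic energy above the minimum at the reactant end of the path in the gas phase comes to 66.7 kcal/mol at B3LYP-D3(BJ)/def2-SVP, 66.8 kcal/mol at B3LYP/def2-SVP and 67.0 kcal/mol at M06-2X/def2-TZVP.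

Next we ask where the product minimum lies. For the geometry's own level the calculation gives a reaction energy in electronic energy between the minima at the two ends of the path at B3LYP-D3(BJ)/def2-SVP in the gas phase that comes to 51.6 kcal/mol. Taking away the dispersion term, we obtain a reaction energy in electronic energy between the minima at the two ends of the path at B3LYP/def2-SVP//B3LYP-D3(BJ)/def2-SVP in the gas phase that comes to 51.9 kcal/mol. The third level in our row yields a reaction energy in electronic energy between the minima at the two ends of the path at M06-2X/def2-TZVP//B3LYP-D3(BJ)/def2-SVP in the gas phase that comes to 49.9 kcal/mol.

Now we return to the barrier and set each of the other two levels against the geometry's own, in the same order. According to the calculation, in electronic energy in the gas phase, the change from B3LYP-D3(BJ)/def2-SVP to B3LYP/def2-SVP//B3LYP-D3(BJ)/def2-SVP moves the barrier, counted from the minimum at the reactant end of the path, by 0.1 kcal/mol, which counts as about the same. For the remaining level the calculation finds that, in electronic energy in the gas phase, the change from B3LYP-D3(BJ)/def2-SVP to M06-2X/def2-TZVP//B3LYP-D3(BJ)/def2-SVP moves the barrier, counted from the minimum at the reactant end of the path, by 0.3 kcal/mol, which counts as about the same.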